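How do I read this step from its drawing, and how high is its barrier?

Let us start with the drawing, `C[C:9](C#N)=[N+:5]=[N-:8].O=S(=O)(c1ccc(Cl)cc1)[C:6]#[N:2]>>C[C@:9]1(C#N)[N:5]=[N:8][N:2]=[C:6]1S(=O)(=O)c1ccc(Cl)cc1`, and with the groups on its reacting atoms. In the left-hand molecule C9 carries a methyl group and a cyano group, and it is double-bonded to N5, which is double-bonded in turn to the terminal N8. N5 bears a formal plus charge and N8 a formal minus charge. In the right-hand molecule C6 is triple-bonded to N2, and its one other neighbour is the sulfur of a sulfonyl group; that sulfur carries two oxygens and a benzene ring with chlorine para to it. As drawn, from left to right, this step is a 1,3-dipolar cycloaddition of a diazo compound to a cyano group. The cyano group in question is the one made of C6 and N2, on sulfur. Two bonds form: C9-C6 joins the carbon of the diazo compound to the carbon of that cyano group, and N8-N2 joins the terminal nitrogen of the diazo compound to the nitrogen of the cyano group. In the same step C9-N5 drops to a single bond and C6-N2 drops to a double bond. The product holds a new five-membered ring of C9, N5, N8, N2 and C6, and it carries no formal charges. C9 now has four single bonds, to the methyl group, the cyano group, N5 and C6, and it is drawn as a stereocentre. C6 bears the sulfonyl group beside its double bond to N2, and N2 now bears N8.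

B3LYP-D3(BJ)/def2-SVP, gas phase, for energies, geometries and harmonic frequencies alike; in this class two molecules meet at the saddle point, and both barriers count from the separated molecules. The zero-point energy is the vibrational energy left at absolute zero; the saddle point's share less the starting point's is added to the electronic barrier. On this step a correction of +0.8 kcal/mol links the electronic barrier, 5.6 kcal/mol, to the barrier with zero-point energy, 6.4 kcal/mol. In the 57 steps counted for this class the median correction is +1.4 kcal/mol, four in five from +0.9 kcal/mol to +1.8 kcal/mol; this step's correction lies under that range. Adding 1.4 kcal/mol to the electronic barrier of each of these steps gave the one with zero-point energy to within 0.5 kcal/mol in at least four cases in five: the margin to keep. Tried on this step: 5.6 kcal/mol and 1.4 kcal/mol add up to 7.0 kcal/mol; the calculation gives 6.4 kcal/mol: 0.6 kcal/mol off, outside the margin.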